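`O=[C:4]1[O:1][CH2:5][CH:7]=[CH:6][C@@H:8]1C1CCCC1>>O=[C:4]=[O:1].C1CCC(/[CH:8]=[CH:6]\[CH:7]=[CH2:5])C1`

`O=[C:4]1[O:1][CH2:5][CH:7]=[CH:6][C@H:8]1C(F)F>>O=[C:4]=[O:1].FC(F)/[CH:8]=[CH:6]\[CH:7]=[CH2:5]`

As drawn, from left to right, either reaction is a retro-hetero-Diels-Alder loss of carbon dioxide from a 3,6-dihydro-2-pyranone to a diene.

The two structures differ in one group, the one on C8: the cyclopentyl member carries a saturated five-membered carbon ring there, the difluoromethyl member a single carbon bearing two fluorines and a hydrogen. The bond changes are the same in both reactions, and I can read them as one scheme. Each starting material is a six-membered cyclic ester, with the ring running O1, C4, C8, C6, C7, C5 and back to O1. C4 is the carbonyl carbon, C6 and C7 are joined by the ring's double bond, and C5 is a methylene between O1 and C7. Two ring bonds break, C8-C4 and C5-O1, and no new link between separate atoms forms. The ring comes apart into two pieces. Along the carbon piece, C8-C6 rises to a double bond, C7-C5 rises to a double bond, and C6-C7 drops to a single bond. O1-C4 rises to a double bond. The changed group stands directly on C8, one of the atoms that gives up a bond, and none of the group's own bonds changes. The products are carbon dioxide, made of C4 and its two oxygens, and a diene chain C5, C7, C6, C8 that keeps the group on its C8 end.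

The geometries come from B3LYP-D3(BJ)/def2-SVP for both levels; two barriers that lie 1.0 kcal/mol or less apart count as too close to call; a barrier means, for both members, the height above the reactant at its lowest located minimum; the numbers compared are electronic energies in the gas phase.

At M06-2X/def2-TZVP the barrier is 51.3 kcal/mol for the cyclopentyl member and 54.7 kcal/mol for the difluoromethyl member; between the two lies a gap of 3.4 kcal/mol, the cyclopentyl member being the lower.

The cyclopentyl member comes to a barrier of 49.8 kcal/mol at ωB97M-V/def2-TZVP, the difluoromethyl member to one of 53.3 kcal/mol; between the two lies a gap of 3.5 kcal/mol, the cyclopentyl member being the lower.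

The change from M06-2X/def2-TZVP to ωB97M-V/def2-TZVP moves the cyclopentyl member's barrier by -1.5 kcal/mol and the difluoromethyl member's by -1.4 kcal/mol: the gap (the difluoromethyl member's barrier less the cyclopentyl member's) goes from +3.4 kcal/mol to +3.5 kcal/mol and so moves by 0.1 kcal/mol.

With 387 pairs of 306 reactions of this class counted, a single barrier moves by a median of 1.5 kcal/mol, the gap of a pair by a median of 0.2 kcal/mol, signs left aside; eight of ten gaps stay within 0.4 kcal/mol; the order that is called at M06-2X/def2-TZVP, in 255 pairs, stands at ωB97M-V/def2-TZVP in 243, is turned round in none and is too close to call in 12; this pair is among those counted.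

For a further pair of this class, the estimate of the gap at ωB97M-V/def2-TZVP is the gap at M06-2X/def2-TZVP, to within 0.4 kcal/mol in eight cases of ten; a single barrier is another matter: its median move, 1.5 kcal/mol, is at least twice the gap's, 0.2 kcal/mol; none of these numbers says how accurate either level is.

The gap of this pair moves by 0.1 kcal/mol, which lies within the 0.4 kcal/mol that covers eight cases of ten; the order of the two holds, with the cyclopentyl member the lower at M06-2X/def2-TZVP as at ωB97M-V/def2-TZVP.

How often such an estimate holds was counted on some computed cases of the class; for further cases it may hold less often.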